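`CNC(=O)[C:1](/[CH:8]=[CH:3]\[CH:2]=[CH2:6])=[O:7]`

Take only what the drawing shows. C1 carries the carbonyl oxygen O7 and an amide group with a methyl on its nitrogen. C8 is joined to C1, and the chain runs on through C3 and C2 to the methylene end C6. The step as drawn is `CNC(=O)[C:1](/[CH:8]=[CH:3]\[CH:2]=[CH2:6])=[O:7]>>CNC(=O)[C:1]1=[CH:8][CH:3]=[CH:2][CH2:6][O:7]1`. The drawn product holds a ring of six atoms. C6-O7 is the one new bond. C1-O7 drops to a single bond, C8-C1 rises to a double bond, C3-C8 drops to a single bond, C2-C3 rises to a double bond, and C6-C2 drops to a single bond. The step drawn here, read from left to right, is a 6 pi electrocyclic ring closure.

What could one expect from this drawing alone? The forecaster reasoned that the polarised oxygen would make a good terminus. It thought the amide group would delocalize charge and mildly lower the barrier. It also reasoned that losing the carbonyl pi bond would cost energy and that the new carbon-oxygen sigma bond would repay part of that cost. The forecaster inferred its barrier figure from this balance. It judged that the new bond would still be long at the transition state, with the pi system partly delocalized. It assumed a reaction near thermoneutral or mildly exergonic, and it concluded that the transition state would be central. The forecaster reasoned that six pi electrons would reorganize in one concerted closure with no intermediate, and that the path would run in one stage.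

Now for the numbers, and first their terms: the level is B3LYP-D3(BJ)/def2-SVP in the gas phase and the energies are given in electronic energy, unless something else is named; a barrier is counted from the minimum at the reactant end of the path. The bond orders are of Wiberg's kind, in the IAO basis and the charges are IAO charges.

How far apart are C6 and O7 at a point on the climb? 26% into the stretch of the path in which the bonds change, the electronic energy at B3LYP-D3(BJ)/def2-SVP in the gas phase stands at 15.2 kcal/mol above the minimum at the reactant end of the path; C6-O7 is 2.12 Å long (bond order 0.22).

Where does the transition state lie? The transition state lies at 45% of the stretch of the path in which the bonds change. The blind forecast that the transition state would be central does not hold: judged by how far the bond change has come at the transition state, 39% (under 40% early, over 60% late), the transition state is early; the per cent of the stretch says where it lies on the way, which is another measure.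

How high is the barrier, then? The calculation gives a barrier in electronic energy above the minimum at the reactant end of the path at ωB97M-V/def2-TZVP//B3LYP-D3(BJ)/def2-SVP in the gas phase that comes to 16.8 kcal/mol. Beside it stands a barrier in electronic energy above the minimum at the reactant end of the path at B3LYP-D3(BJ)/def2-SVP in the gas phase that comes to 16.8 kcal/mol. The blind forecast of 22.0 kcal/mol for the barrier in electronic energy above the minimum at the reactant end of the path at B3LYP-D3(BJ)/def2-SVP in the gas phase came out 5.2 kcal/mol too high.

How many stages does the closure of C6-O7 take? The blind forecast that the path would run in one stage holds: the path has a single stage.

Past the saddle point, how long is C6-O7? 78% into the stretch of the path in which the bonds change, the electronic energy at B3LYP-D3(BJ)/def2-SVP in the gas phase stands at 8.8 kcal/mol above the minimum at the reactant end of the path; C6-O7 is 1.67 Å long (bond order 0.76). At 78% of that stretch the path is not yet at its end: the energy there lies 13.0 kcal/mol above the minimum at the product end of the path. The whole step has a reaction energy in electronic energy between the minima at the two ends of the path at B3LYP-D3(BJ)/def2-SVP in the gas phase that comes to -4.2 kcal/mol.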